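Which groups sit beside the bonds that must change? The reaction as drawn is `CO[C:1]1=[C:8](OC(C)(C)C)[CH2:3][N:4]=[N:5][CH2:6]1>>CO[C:1]([C:8](OC(C)(C)C)=[CH2:3])=[CH2:6].[N:4]#[N:5]`. The ring of `CO[C:1]1=[C:8](OC(C)(C)C)[CH2:3][N:4]=[N:5][CH2:6]1` holds six atoms. C3 and C6 are methylene carbons, bonded to the doubly bonded nitrogens N4 and N5. C6 is attached to C1, which carries the methoxy group. C3 is attached to C8, which carries the tert-butoxy group. C1 and C8 share the ring double bond.

What must happen to these atoms? C3-N4 and C6-N5 break, and the two nitrogens leave as `N#N`. C3-C8 and C1-C6 each rise to a double bond, and C8-C1 drops to a single bond, which leaves the four carbons as the chain of `C=C(OC)C(=C)OC(C)(C)C`. The step drawn here, read from left to right, is a retro-Diels-Alder loss of dinitrogen from a 3,6-dihydropyridazine to a diene.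

What should such a change cost, and what should it release? The forecaster argued that the carbon-nitrogen bonds to be broken were weak. It reasoned that the alkoxy groups would lower the barrier a little by stabilising the developing diene. The forecaster reasoned that the new nitrogen-nitrogen triple bond would outweigh everything else in the energy balance. It reasoned that the oxygen lone pairs would conjugate with the new double bonds and push the product slightly further down.

A sceptic asks first what any number is meant to count. Energies are given in electronic energy at ωB97M-V/def2-TZVP//B3LYP-D3(BJ)/def2-SVP in the gas phase, unless something else is named, and a barrier is counted from the reactant at its lowest located minimum.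

How high, then, is the climb? The calculation arrives at a 15.2 kcal/mol barrier in electronic energy above the reactant at its lowest located minimum at ωB97M-V/def2-TZVP//B3LYP-D3(BJ)/def2-SVP in the gas phase. Concerning the height, the blind forecast of 24.0 kcal/mol for the barrier in electronic energy above the reactant at its lowest located minimum at ωB97M-V/def2-TZVP//B3LYP-D3(BJ)/def2-SVP in the gas phase lies 8.8 kcal/mol over the calculated value.

Where the count starts is the next thing to check. The same saddle point also carries a 13.2 kcal/mol barrier in electronic energy above the minimum at the reactant end of the path at ωB97M-V/def2-TZVP//B3LYP-D3(BJ)/def2-SVP in the gas phase.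

What becomes of the height when the level changes? With the saddle point and the minima on both sides kept as optimised at B3LYP-D3(BJ)/def2-SVP, the barrier in electronic energy above the reactant at its lowest located minimum in the gas phase comes to 11.4 kcal/mol at B3LYP-D3(BJ)/def2-SVP, 17.5 kcal/mol at ωB97X-D/def2-SVP, 16.5 kcal/mol at ωB97X-D/def2-TZVP and 15.2 kcal/mol at ωB97M-V/def2-TZVP. Measured against the level of the geometries, going from B3LYP-D3(BJ)/def2-SVP to ωB97X-D/def2-SVP//B3LYP-D3(BJ)/def2-SVP, in electronic energy in the gas phase, raises the barrier, counted from the reactant at its lowest located minimum, by 6.1 kcal/mol. In the same comparison, going from B3LYP-D3(BJ)/def2-SVP to ωB97X-D/def2-TZVP//B3LYP-D3(BJ)/def2-SVP, in electronic energy in the gas phase, raises the barrier, counted from the reactant at its lowest located minimum, by 5.1 kcal/mol.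

What does a surrounding medium do to the count? Three continuum treatments can be asked in turn. Going from the gas phase to a conductor-like polarizable continuum model of toluene at B3LYP-D3(BJ)/def2-SVP, in electronic energy, moves the barrier, counted from the reactant at its lowest located minimum, by 0.7 kcal/mol, which counts as about the same. Then, going from the gas phase to a conductor-like polarizable continuum model of acetonitrile at B3LYP-D3(BJ)/def2-SVP, in electronic energy, raises the barrier, counted from the reactant at its lowest located minimum, by 1.3 kcal/mol. In the third case, going from the gas phase to the SMD (solvation model based on density) continuum model of acetonitrile at B3LYP-D3(BJ)/def2-SVP, in electronic energy, raises the barrier, counted from the reactant at its lowest located minimum, by 1.8 kcal/mol.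

Where does the step lead, once the nitrogen has gone? The path ends with a reaction energy in electronic energy between the minima at the two ends of the path at ωB97M-V/def2-TZVP//B3LYP-D3(BJ)/def2-SVP in the gas phase that comes to -42.8 kcal/mol. The geometry's own level yields a reaction energy in electronic energy between the minima at the two ends of the path at B3LYP-D3(BJ)/def2-SVP in the gas phase that comes to -37.7 kcal/mol. The separated products show a reaction energy in electronic energy between the separate, relaxed molecules of the two sides at ωB97M-V/def2-TZVP//B3LYP-D3(BJ)/def2-SVP in the gas phase that comes to -41.5 kcal/mol. For the energy of the step as a whole, the blind forecast of -42.0 kcal/mol for the reaction energy in electronic energy between the separate, relaxed molecules of the two sides at ωB97M-V/def2-TZVP//B3LYP-D3(BJ)/def2-SVP in the gas phase lies 0.5 kcal/mol under the calculated value and counts as a hit.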